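Which bonds have to be made and broken in `O=[N+]([O-])c1ccc(/[C:5]([CH:1]=[CH2:7])=[CH:9]/[CH:3]=[C:6]=O)cc1>>O=[N+]([O-])c1ccc([C:5]2=[CH:1][CH2:7][C:6](=O)[CH:3]=[CH:9]2)cc1`, between which labelled atoms, and what sits at those atoms?

As drawn, from left to right, this step is a six-electron ring closure of a dienylketene to a cyclohexa-2,4-dienone.

C6-C7 forms, and it is the one new bond of the step; no bond breaks outright. The reactant is an open chain of six carbon atoms, with C6, the central carbon of a ketene unit, at one end and C7, the methylene end of a vinyl group, at the other. C5, inside that chain, bears a phenyl ring with a nitro group para to the point of attachment. C6 carries the ketene oxygen and no hydrogen, C7 carries two hydrogens, and C3, C9 and C1 carry one hydrogen each, while C5 carries none. Closing C6-C7 joins the two ends of the chain. C6-C3 drops to a single bond, C3-C9 rises to a double bond, C9-C5 drops to a single bond, C5-C1 rises to a double bond, and C1-C7 drops to a single bond. The product is a cyclic ketone whose ring holds six carbon atoms. C6 is now its carbonyl carbon, and C7, bonded to C6, is its methylene carbon. C5 and C6 stand opposite each other in that ring, with the nitrophenyl group on C5 and the oxygen on C6. No hydrogen changes its atom between the two sides.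

A reaction energy here is the product side's energy less the reactant side's, taken between the minima at the two ends of the path; the level is B3LYP-D3(BJ)/def2-SVP in the gas phase, for geometries and harmonic frequencies too; in this class one molecule becomes another; free energies are for ideal gases at 298.15 K, each species at 1 atm. The correction of this step is +2.8 kcal/mol: its reaction energy is -27.2 kcal/mol in electronic energy and -24.4 kcal/mol in free energy. By itself the entropy term is +1.7 kcal/mol: no molecule is gained or lost, so little free motion is traded for vibration or back; the rest of the correction, +1.1 kcal/mol, is zero-point energy and thermal enthalpy. For the 550 computed steps of whatever class in which one molecule becomes another, the largest with 23 non-hydrogen atoms, the corrections have their median at +0.7 kcal/mol; -1.8 kcal/mol to +3.6 kcal/mol holds four in five; for any such step of a class not counted here: add 0.7 kcal/mol to its electronic reaction energy; margin 2.9 kcal/mol. In this class by itself 67 steps are counted: a median correction of +2.8 kcal/mol, with four in five from +2.4 kcal/mol to +3.3 kcal/mol; this step's own correction lies inside that range. The reaction energy in free energy of a further step of this class is estimated by its electronic reaction energy plus 2.8 kcal/mol, the margin being 0.5 kcal/mol, that range's farthest reach from its median; both margins are on the correction between the two kinds of energy, neither on the level's own error. For this step the coarser estimate is -26.5 kcal/mol, the computed value -24.4 kcal/mol: 2.1 kcal/mol away, inside the coarser rule's margin of 2.9 kcal/mol. The class's rule on this step: -27.2 kcal/mol plus 2.8 kcal/mol gives -24.4 kcal/mol, which is the computed value to the tenth; the nearer estimate is the class's.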